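Both reactants are built on one five-membered ring. In `C[Si](C)(C)C[C:8]1=[C:10](Cl)[C:3](=[O:9])[C:7](=[O:6])[N:2]1C` the ring runs through N2, C7, C3, C10 and C8: N2 bears a methyl group, C7 and C3 each bear a carbonyl oxygen, C10 bears chlorine, and C8 bears the (trimethylsilyl)methyl group. The partner `C[N:2]1[C:7](=[O:6])[C:3](=O)[C:10](Cl)=[C:8]1c1c(F)c(F)c(F)c(F)c1F` has a pentafluorophenyl group on C8 and is otherwise the same. The step as drawn is `C[Si](C)(C)C[C:8]1=[C:10](Cl)[C:3](=[O:9])[C:7](=[O:6])[N:2]1C>>C[Si](C)(C)C/[C:8](=[N:2]\C)[C:10](Cl)=[C:3]=[O:9].[C-:7]#[O+:6]`. N2-C7 and C7-C3 break, and C7 leaves with O6 as carbon monoxide. N2-C8 rises to a double bond, C7-O6 rises to a triple bond, C10-C8 drops to a single bond, and C3 ends as the central carbon of a ketene. The varied group therefore stands on C8, which is bonded to N2, one end of a breaking bond.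

The forecaster reasoned that C8 would carry a partial positive charge on its way to becoming an imine carbon. A group feeding electron density into C8 should lower the cost of reaching that point. The forecaster expected the carbon-silicon bond of the (trimethylsilyl)methyl group to supply this help. The pentafluorophenyl group should do the opposite and should oppose any positive charge at C8 through the pull of its fluorines. The forecaster concluded that the (trimethylsilyl)methyl member would have the lower barrier, and it guessed a size for the gap.

Barriers are counted from the reactant at its lowest located minimum; unless something else is named they are given in electronic energy, in the gas phase, at ωB97M-V/def2-TZVP//B3LYP-D3(BJ)/def2-SVP. On the barriers, the blind forecast that the (trimethylsilyl)methyl member would have the lower barrier does not hold: the barrier in electronic energy above the reactant at its lowest located minimum at ωB97M-V/def2-TZVP//B3LYP-D3(BJ)/def2-SVP in the gas phase for the pentafluorophenyl member, 45.6 kcal/mol, is lower than that for the (trimethylsilyl)methyl member, 49.4 kcal/mol. Now the size of the gap. The blind forecast of 2.5 kcal/mol for the gap by which the (trimethylsilyl)methyl member would lie below the other, both barriers taken in electronic energy above the reactant at its lowest located minimum at ωB97M-V/def2-TZVP//B3LYP-D3(BJ)/def2-SVP in the gas phase, came out 6.3 kcal/mol too large. In the calculation, the barrier in electronic energy above the reactant at its lowest located minimum at ωB97M-V/def2-TZVP//B3LYP-D3(BJ)/def2-SVP in the gas phase of the (trimethylsilyl)methyl member lies 3.8 kcal/mol above that of the pentafluorophenyl member. The barrier in electronic energy above the reactant at its lowest located minimum at B3LYP-D3(BJ)/def2-SVP in the gas phase for the (trimethylsilyl)methyl member, 51.7 kcal/mol, is higher than that for the pentafluorophenyl member, 48.2 kcal/mol.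

The transition states come next. The charges are IAO charges and the bond orders are of Wiberg's kind, in the IAO basis, at B3LYP-D3(BJ)/def2-SVP. The transition state is late in both members. Across the breaking bonds N2-C7 and C7-C3, the two members are about the same in the mean share of their change in bond order that the two breaking bonds have made, the charge on C3 and the synchronicity, all at the transition state. Where the step ends, the reaction energy in electronic energy between the separate, relaxed molecules of the two sides at ωB97M-V/def2-TZVP//B3LYP-D3(BJ)/def2-SVP in the gas phase for the (trimethylsilyl)methyl member, 38.7 kcal/mol, is higher than that for the pentafluorophenyl member, 33.5 kcal/mol. The two atoms joined by N2-C7 remain to be compared. At N2, the neighbour of C8, the charge on N2 at the transition state of the (trimethylsilyl)methyl member, -0.26 e, is more negative than that at the transition state of the pentafluorophenyl member, -0.23 e. At C7, the carbon that leaves, the charge on C7 at the transition state of the pentafluorophenyl member, 0.20 e, is more positive than that at the transition state of the (trimethylsilyl)methyl member, 0.15 e. Does the barrier go with the charge on C7?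

In this pair the lower barrier in electronic energy above the reactant at its lowest located minimum at ωB97M-V/def2-TZVP//B3LYP-D3(BJ)/def2-SVP in the gas phase goes with the more positive charge on C7 at the transition state.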